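The task is to follow the reaction `C[N:5]=[N+:7]=[N-:2].C[C:8]#[C:3]c1cccc(C#N)c1>>C[n:5]1[n:7][n:2][c:3](-c2cccc(C#N)c2)[c:8]1C` along its path, from the structures to the energies.

Two bonds have to be made, N5-C8 and N2-C3, and no bond has to be broken outright. The links N5-N7, N7-N2 and C8-C3 stay in place as bonds of the new ring. The step drawn here, read from left to right, is a 1,3-dipolar cycloaddition of an azide to an alkyne.

The azide is `C[N:5]=[N+:7]=[N-:2]`: N5 carries the methyl group, N7 is the central nitrogen with the formal positive charge, and N2 is the terminal nitrogen with the formal negative charge. The alkyne is `C[C:8]#[C:3]c1cccc(C#N)c1`: C8 carries a methyl group, and C3 carries the benzene ring that holds the cyano group. The triple bond C8-C3 is the one that receives both nitrogen ends. So N5 is joined to the methyl-bearing carbon C8, and N2 to the ring-bearing carbon C3. The product is `C[n:5]1[n:7][n:2][c:3](-c2cccc(C#N)c2)[c:8]1C`, a ring of five atoms in the order N5, N7, N2, C3, C8. In it the methyl group on N5 stands next to the methyl group on C8, and the benzene ring on C3 stands next to N2.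

Three things are open: where the transition state lies, how high it stands, and how N5-C8 and N2-C3 relate along the way.

Energies are given in electronic energy at B3LYP-D3(BJ)/def2-SVP in the gas phase, unless something else is named, and a barrier is counted from the complex of the two partners. By bond order is meant the Wiberg bond order in the IAO basis.

On the pairs N5 with C8 and N2 with C3, 4% into the stretch of the path in which the bonds change, the electronic energy at B3LYP-D3(BJ)/def2-SVP in the gas phase stands at 16.9 kcal/mol above the complex of the two partners; N5-C8 is 2.44 Å long (bond order 0.08), N2-C3 is 2.51 Å long (0.07).

Where does the transition state lie? The transition state comes at 30% of the stretch of the path in which the bonds change.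

How high is the barrier? The calculation finds a barrier in electronic energy above the complex of the two partners at B3LYP-D3(BJ)/def2-SVP in the gas phase that comes to 22.1 kcal/mol. Right beside it stands a barrier in electronic energy above the complex of the two partners at ωB97M-V/def2-TZVP//B3LYP-D3(BJ)/def2-SVP in the gas phase that comes to 25.7 kcal/mol.

How far have the bond changes come at that point? Judged by how far the bond changes have come at the transition state, 21% on average (under 40% early, over 60% late), the transition state is early; the per cent of the stretch says where it lies on the way, which is another measure.

Which of the two new bonds, N5-C8 or N2-C3, has come further there? At the transition state, N2-C3 and N5-C8 are about equally far along.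

Do the two bonds change together or one after the other along the path? Along the path N2-C3 and N5-C8 change together.

At which point of the stretch does each of them reach the middle of its change? N5-C8 is half changed at 57% of the stretch of the path in which the bonds change, and N2-C3 is half changed at 55% of that stretch.

The path has a single stage.

Now return to N5 and C8, and to N2 and C3, the atoms of the two new bonds.

73% into the stretch of the path in which the bonds change, the electronic energy at B3LYP-D3(BJ)/def2-SVP in the gas phase stands at 10.4 kcal/mol below the complex of the two partners; N5-C8 is 1.73 Å long (bond order 0.86), N2-C3 is 1.69 Å long (0.91).

At 73% of that stretch the path is not yet at its end: the energy there lies 56.8 kcal/mol above the minimum at the product end of the path. The step has a -67.2 kcal/mol reaction energy in electronic energy between the minima at the two ends of the path at B3LYP-D3(BJ)/def2-SVP in the gas phase.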